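Start with what is drawn, before any number. Here is the first of our two reactions: `c1coc(/[CH:8]=[CH:7]/[CH:5]=[CH2:9])c1.FC(F)[CH:6]=[O:2]>>FC(F)[C@H:6]1[CH2:9][CH:5]=[CH:7][C@H:8](c2ccco2)[O:2]1`. The diene is `c1coc(/[CH:8]=[CH:7]/[CH:5]=[CH2:9])c1`, and its partner is the aldehyde `FC(F)[CH:6]=[O:2]`. What sits where? A 2-furyl group hangs on C8, at one end of the diene, while C9 at the other end is a methylene end. On the aldehyde, a difluoromethyl group sits on the carbonyl carbon C6.

Now the second reaction. Keep the aldehyde and swap one group: the diene becomes `c1ccc(O/[CH:8]=[CH:7]/[CH:5]=[CH2:9])cc1`, with a phenoxy group on C8. Which bonds must form? Two of them, C9-C6 and C8-O2, and they give the same six-membered ring as in the first reaction's product, `FC(F)[C@H:6]1[CH2:9][CH:5]=[CH:7][C@H:8](c2ccco2)[O:2]1`. C6-O2, C5-C9 and C7-C8 drop to single bonds, and C5-C7 rises to a double bond. Where does the change sit, then? On C8, an atom that gains a bond.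

What would you expect from these structures? The forecaster reasoned that the difluoromethyl group would drain electron density from C6 and leave the aldehyde as the electron-poor partner. It reasoned that the diene would supply the electrons and that positive character would collect on C8 as the ring closed. Whatever sits on C8 should decide how well that charge is tolerated. The phenoxy group would place an oxygen lone pair directly on C8 and would stabilise that charge directly. The 2-furyl group should help as well, but the forecaster judged that it would do so through a carbon. The forecaster concluded that the phenoxy member would have the lower barrier. It also guessed a figure for the gap between the two barriers.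

Unless the sentence names something else, read every energy as electronic energy at ωB97M-V/def2-TZVP on geometries from B3LYP-D3(BJ)/def2-SVP in the gas phase and every barrier as measured from the separated molecules. The blind forecast that the phenoxy member would have the lower barrier holds: the barrier in electronic energy above the separated molecules at ωB97M-V/def2-TZVP//B3LYP-D3(BJ)/def2-SVP in the gas phase for the phenoxy member, 10.6 kcal/mol, is lower than that for the 2-furyl member, 17.1 kcal/mol. As for the size of the gap, the blind forecast of 2.5 kcal/mol for the gap by which the phenoxy member would lie below the other, both barriers taken in electronic energy above the separated molecules at ωB97M-V/def2-TZVP//B3LYP-D3(BJ)/def2-SVP in the gas phase, came out 4.0 kcal/mol too small. What does the one group do to the barrier, then? The barrier in electronic energy above the separated molecules at ωB97M-V/def2-TZVP//B3LYP-D3(BJ)/def2-SVP in the gas phase of the phenoxy member lies 6.5 kcal/mol below that of the 2-furyl member.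

Now you look inside the two transition states. By bond order is meant the Wiberg bond order in the IAO basis, by charge the IAO charge, at B3LYP-D3(BJ)/def2-SVP. The group sits on C8. The bond to ask about next is C8-O2, the bond that joins that carbon to the aldehyde's oxygen. Where does it stand against C9-C6? C9-C6 is further along than C8-O2 at the transition state of the 2-furyl member. Turn to the other member: at the transition state of the phenoxy member, C8-O2 is less advanced than C9-C6. How do the two members compare, bond by bond? The two members are about the same in the share of its change in bond order that C9-C6 has made, the share of its change in bond order that C8-O2 has made, the charge on C9, the charge on C6 and the charge on O2, all at the transition state. And the place on the path? The transition state is early in both members.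

Which atom remains? C8 itself, the carbon that bears the varied group. The charge on C8 at the transition state of the 2-furyl member, -0.03 e, is more negative than that at the transition state of the phenoxy member, 0.19 e. Where does the step end? The reaction energy in electronic energy between the separate, relaxed molecules of the two sides at ωB97M-V/def2-TZVP//B3LYP-D3(BJ)/def2-SVP in the gas phase for the phenoxy member, -40.3 kcal/mol, is lower than that for the 2-furyl member, -30.6 kcal/mol. Finally, how far does the effect hang on the method? The barrier in electronic energy above the separated molecules at B3LYP-D3(BJ)/def2-SVP in the gas phase for the 2-furyl member, 10.9 kcal/mol, is higher than that for the phenoxy member, 3.2 kcal/mol.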